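The forecaster thought at once of a shift of the vinyl group from nitrogen to the neighbouring oxygen. The drawn structures allow that reading. In `[H]/N=C(\C)[N+:1](C)([O-:6])[CH:7]=C` the nitrogen N1 bears a formal positive charge and four substituents, among them the oxide O6 and the vinyl carbon C7. In `[H]/N=C(\C)[N:1](C)[O:6][CH:7]=C` the formal charges are gone and C7 sits on O6. Two bonds change: C7-O6 forms and N1-C7 breaks. N1 and O6 stay bonded throughout, so the reacting atoms make a ring of three.

What did the forecaster make of that ring? The forecaster reasoned that a migration through three atoms should be costly, since the angles at the hinge would be compressed. It reasoned that the pi system of the vinyl group would let C7 take up bonding from oxygen while its link to nitrogen loosened, which should keep the cost below that of a saturated alkyl migration. The forecaster pictured both partial bonds as stretched by the triangular arrangement. It thought that the energy released would pull the transition state toward the reactant side, yet it judged the transition state to be central.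

What has to be known to test this? The geometry of the saddle point is one thing. The calculation gives 1.66 Å for C7-O6 and 1.59 Å for N1-C7 at the transition state. For scale, the ends of the path show an N1-C7 distance of 1.48 Å at the reactant end of the path and a C7-O6 distance of 1.37 Å at the product end of the path.

How far has each bond gone in electronic terms? A convention is needed here: the bond orders are of Wiberg's kind, in the IAO basis and the charges are IAO charges, at B3LYP-D3(BJ)/def2-SVP. The calculation gives a bond order of 0.53 for C7-O6 at the transition state and a bond order of 0.64 for N1-C7. Put as progress, C7-O6 has made 47% of its change in bond order, and N1-C7 has made 31% of its change in bond order. As an overall figure, on average the two forming and breaking bonds stand at 39% of their change in bond order.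

Does charge move along with the carbon? On the oxygen the calculation gives a charge of -0.70 e on O6 at the reactant end of the path and a charge of -0.46 e on O6 at the transition state. On the nitrogen it gives a charge of 0.25 e on N1 at the reactant end of the path and a charge of 0.13 e on N1 at the transition state.

How high is the climb? A word on the bookkeeping: energies are given in electronic energy at ωB97M-V/def2-TZVP//B3LYP-D3(BJ)/def2-SVP in the gas phase, unless something else is named, and a barrier is counted from the minimum at the reactant end of the path. The calculation gives a barrier of 31.7 kcal/mol in electronic energy above the minimum at the reactant end of the path at ωB97M-V/def2-TZVP//B3LYP-D3(BJ)/def2-SVP in the gas phase. Across the whole step it gives a reaction energy of -26.3 kcal/mol in electronic energy between the minima at the two ends of the path at ωB97M-V/def2-TZVP//B3LYP-D3(BJ)/def2-SVP in the gas phase.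

Now the verdicts, item by item. On the forming bond: the blind forecast of 1.95 Å for C7-O6 at the transition state came out 0.29 Å too long. On the breaking bond: the forecast of 1.85 Å for N1-C7 came out 0.26 Å too long. On the place of the saddle point along the path: the blind forecast that the transition state would be central does not hold: this is an early transition state. On the height: the blind forecast of 35.0 kcal/mol for the barrier in electronic energy above the minimum at the reactant end of the path at ωB97M-V/def2-TZVP//B3LYP-D3(BJ)/def2-SVP in the gas phase came out 3.3 kcal/mol too high.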